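In `O=c1o[cH:9][cH:8][cH:2][cH:3]1.CC(=O)O[CH:1]=[C:4](C)C>>CC(=O)O[C@H:1]1[C@H:3]2C(=O)O[C@H:9]([CH:8]=[CH:2]2)[C:4]1(C)C`, do C3-C1 and C9-C4 both have to be made, and does any bond have to be broken?

The step drawn here, read from left to right, is a Diels-Alder reaction of a 2-pyrone with an alkene.

Both have to be made, and no pair of atoms loses its bond altogether. Start with the pyrone, a six-membered ring. Its carbonyl carbon is bonded to the ring oxygen and to C3, and the ring oxygen is also bonded to C9. The chain C3, C2, C8, C9 closes the ring, and each of these four carbons bears one hydrogen. C3 is the end of the chain beside the carbonyl carbon, and C9 is the end beside the ring oxygen. As drawn, the chain has its double bonds at C3-C2 and C8-C9.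

The alkene has its double bond between C1 and C4. C1 bears one hydrogen and the oxygen of an acetoxy group, while C4 bears two methyl groups and no hydrogen.

C1 joins C3, and C4 joins C9. C3-C2, C8-C9 and C1-C4 each drop to a single bond, and C2-C8 rises to a double bond.

New in the product is a six-membered carbon ring through C1, C3, C2, C8, C9 and C4, with the carbonyl carbon and the ring oxygen bridging C3 and C9. C4 now bears four carbon neighbours, and C1, C3 and C9 are drawn as stereocentres.

In this class two molecules meet at the saddle point; level, geometries and harmonic frequencies: B3LYP-D3(BJ)/def2-SVP; ideal gases, 298.15 K, 1 atm each; barriers count from the separated molecules. A free energy of activation holds more than the electronic barrier: the changes in zero-point energy and thermal enthalpy, and the entropy change times minus the temperature. In electronic energy the barrier is 15.3 kcal/mol, in free energy 32.0 kcal/mol: this step's correction comes to +16.7 kcal/mol. By itself the entropy term is +16.1 kcal/mol: two molecules that moved freely are one unit at the saddle point, and that motion is now vibration. Counted over 180 of the class's steps, the correction has a median of +15.5 kcal/mol; the middle four fifths reach from +14.8 kcal/mol to +16.3 kcal/mol; the step told here lies over that range. A margin of 0.8 kcal/mol around the electronic barrier plus 15.5 kcal/mol took in at least four in five of these steps: keep it for a further step. Checked on this step itself: 30.8 kcal/mol from the rule, 32.0 kcal/mol from the calculation, a distance of 1.2 kcal/mol, outside the margin.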